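The forecaster had before it the two drawn structures, the list of bonds that change, the level of theory and the medium, and no number from the calculation. The reactant `C[C:9]1=[C:4](N)[NH:6][C:2]1=O` is a ring of four atoms: N6, C2, C9 and C4. C2 bears the carbonyl oxygen, C9 bears a methyl group, and C4 bears an amino group outside the ring. The product `C[C:9](=[C:2]=O)[C:4](=[NH2+])[NH-:6]` is an open chain. In the drawings N6-C2 breaks. C2-C9 rises to a double bond, so that C2 becomes the middle carbon of a ketene. C4-C9 drops to a single bond. C4 is drawn with a double bond to the positively charged outer nitrogen, and N6 is drawn with a negative charge.

The forecaster reasoned that the opening would run like a four-electron electrocyclic process, in which the ring double bond would slide toward C2 while N6 would keep the electron pair of the breaking bond. It reasoned that the small ring should push toward opening and that the bond to be broken should be a weak one. The forecaster argued that the product would carry separated charges with no solvent to hold them, and it judged that the ketene would be a costly group as well. It thought that the methyl group on C9 and the amino group on C4 would help, but it held that they would be unable to make the step a favourable one. The forecaster therefore expected a transition state that would look like the product. It pictured the nitrogen-carbon bond as one that would have to stretch a long way before the remaining electrons could settle the charge where it could be held. The forecaster concluded that the barrier should be large, since charge separation was thought to build up while the bond breaks.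

Geometry comes ahead of energy. The calculation gives an N6-C2 distance of 1.51 Å at the reactant end of the path and an N6-C2 distance of 1.94 Å at the transition state. How much bonding is left there is a matter of definition: by bond order is meant the Wiberg bond order in the IAO basis, by charge the IAO charge, at B3LYP-D3(BJ)/def2-SVP. At the saddle point the calculation finds a bond order of 0.44 for N6-C2 at the transition state, and N6-C2 has made 53% of its change in bond order. The other three bonds of the ring show a bond order of 1.40 for N6-C4, a bond order of 1.36 for C2-C9 and a bond order of 1.17 for C4-C9. According to the calculation, along the path the bonds change in one stage. The build-up of charge can be followed on the two atoms that part. The calculation puts N6 with a charge of -0.44 e at the reactant end of the path beside C2 with a charge of 0.44 e. At the saddle point it puts N6 with a charge of -0.52 e at the transition state beside C2 with a charge of 0.45 e.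

The energies need a convention: unless something else is named, an energy here is an electronic energy at ωB97M-V/def2-TZVP on geometries from B3LYP-D3(BJ)/def2-SVP in the gas phase, and a barrier is counted from the minimum at the reactant end of the path. For the height of the climb, the same saddle point gives a barrier in electronic energy above the minimum at the reactant end of the path in the gas phase of 7.2 kcal/mol at B3LYP-D3(BJ)/def2-SVP, 10.3 kcal/mol at M06-2X/def2-TZVP and 9.6 kcal/mol at ωB97M-V/def2-TZVP. Across the whole step the calculation gives a reaction energy of -3.0 kcal/mol in electronic energy between the minima at the two ends of the path at ωB97M-V/def2-TZVP//B3LYP-D3(BJ)/def2-SVP in the gas phase. At this level the step runs downhill, so the forecaster's guess that it would not be favourable does not hold.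

The verdicts go item by item. On the stretched bond, the blind forecast of 2.05 Å for N6-C2 at the transition state came out 0.11 Å too long, which counts as a hit. On the place of the saddle point along the path, the blind forecast that the transition state would be late does not hold: the saddle point is central. On the energy, the blind forecast of 42.0 kcal/mol for the barrier in electronic energy above the minimum at the reactant end of the path at ωB97M-V/def2-TZVP//B3LYP-D3(BJ)/def2-SVP in the gas phase came out 32.4 kcal/mol too high.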